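Two reactions to keep apart: the 4-acetylphenyl member, `CC(=O)c1ccc(/[C:5](=[CH:8]/[CH:6]=[CH2:4])[CH:2]=[CH2:7])cc1>>CC(=O)c1ccc([C:5]2=[CH:2][CH2:7][CH2:4][CH:6]=[CH:8]2)cc1`, and the acetyl member, `CC(=O)/[C:5](=[CH:8]/[CH:6]=[CH2:4])[CH:2]=[CH2:7]>>CC(=O)[C:5]1=[CH:2][CH2:7][CH2:4][CH:6]=[CH:8]1`. The two reactions shown share their class: either one, taken from left to right as drawn, is a 6 pi electrocyclic ring closure.

Same in both: six reacting carbons with identical labels. On the left-hand side they form an open chain, running C4, C6, C8, C5, C2, C7, with double bonds at C4-C6, C8-C5 and C2-C7. On the right-hand side these six carbons make up a six-membered ring. The new bond is C4-C7, between the two ends of the chain, so the ring closes there. C4-C6 drops to a single bond. C8-C5 drops to a single bond. C2-C7 drops to a single bond. C6-C8 rises to a double bond. C5-C2 rises to a double bond.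

The group on C5 is what differs from one member to the other. In the 4-acetylphenyl member it is a benzene ring bonded to C5 through one ring carbon, with an acetyl group at the para position of that ring. In the acetyl member it is the acetyl group alone, its carbonyl carbon bonded straight to C5. On each side of each reaction the group sits on C5, an atom whose bonds change: C8-C5 on one flank, C5-C2 on the other. Counting from C5 to the ends of the new bond, C7 is two bonds away and C4 three.

The four numbers rest on the structures optimised in the gas phase; the level B3LYP-D3(BJ)/def2-SVP and electronic energy are common to the four reaction energies; a difference of 1.0 kcal/mol or less is too close to call; above that, the lower reaction energy is the more negative or less positive one; right-hand side less left-hand side, taken between the reactant and the product, each at its lowest located minimum: that is either member's reaction energy. The 4-acetylphenyl member's reaction energy in the gas phase amounts to -18.8 kcal/mol, the acetyl member's to -22.5 kcal/mol, so that the acetyl member lies 3.7 kcal/mol lower. In a conductor-like polarizable continuum model of toluene the reaction energy of the 4-acetylphenyl member is -18.6 kcal/mol and that of the acetyl member -22.3 kcal/mol; the two differ by 3.7 kcal/mol, with the acetyl member the lower. The difference, the acetyl member's reaction energy less the 4-acetylphenyl member's, is what a formal exchange would cost or give: the acetyl member's reaction forwards together with the 4-acetylphenyl member's backwards. From the gas phase to the conductor-like model of toluene, +0.2 kcal/mol is the shift of the 4-acetylphenyl member's reaction energy and +0.2 kcal/mol that of the acetyl member's; the difference is -3.7 kcal/mol both times: unchanged to the tenth. For this class the count runs over 146 pairs, which draw on 97 reactions: one reaction energy shifts by 0.2 kcal/mol and a pair's difference by 0.1 kcal/mol (median sizes); in eight pairs out of ten the difference changes by 0.3 kcal/mol at most; 101 pairs can be ranked in the gas phase, and in the conductor-like model of toluene the ranking is unchanged in 97, reversed in none and lost, as too close, in 4; the pairs counted for the class include this pair. Looking ahead to the next pair of this class, take the difference as it stands in the gas phase and use that value in the conductor-like model of toluene: eight pairs out of ten stay within 0.3 kcal/mol; the ranking is kept in 97 of 101 ranked pairs; one reaction energy alone shifts by 0.2 kcal/mol in the median, at least double the 0.1 kcal/mol of a difference; agreement between the two settings is counted; the accuracy of the continuum model is a separate matter. The rule holds exactly here: the difference is the same to the tenth at both settings; the acetyl member stays the lower member, in the gas phase and in the conductor-like model of toluene.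

How often such an estimate holds was counted on some computed cases of the class; for further cases it may hold less often.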